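`CC(C)(C)/[CH:8]=[CH:6]\[CH2:9][N:5]=[N+:3]=[N-:2]`

Bonds to make and break: N2-C8 to make, N5-C9 to break, as drawn in `CC(C)(C)/[CH:8]=[CH:6]\[CH2:9][N:5]=[N+:3]=[N-:2]>>CC(C)(C)[C@H:8]([CH:6]=[CH2:9])[N:2]=[N+:3]=[N-:5]`. The step drawn here, read from left to right, is a [3,3]-sigmatropic shift of an allylic azide (Winstein rearrangement).

The reactant is an allylic azide: N5 sits on the methylene carbon C9, C9 is bonded to C6, and C6 carries a double bond to C8. C8 holds one hydrogen and a tert-butyl group, and the double bond is drawn cis, with the tert-butyl group and C9 on the same side. The azide chain runs N5, N3, N2, with a formal plus on N3 and a formal minus on the terminal N2. On the product side, C9-C6 rises to a double bond and C6-C8 drops to a single bond, giving a vinyl group made of C6 and C9, with C9 as its methylene end. C8 is a stereocentre in the product, drawn with one configuration and carrying hydrogen, the tert-butyl group, the vinyl group and N2. The azide is attached through N2, and N5 is the terminal nitrogen with the formal minus.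

One level serves throughout, B3LYP-D3(BJ)/def2-SVP, and the energies are electronic; the geometries are those optimised in the gas phase, and a solvent model enters by single-point energies on them; each barrier stands above the reactant at its lowest located minimum. This step's barrier stands at 24.3 kcal/mol in the gas phase and at 23.5 kcal/mol in a conductor-like polarizable continuum model of toluene, a shift of -0.8 kcal/mol with the change of medium. Among the steps counted for the class, 140 in all, the shifts centre on a median of -0.9 kcal/mol, with eight of ten inside -1.4 kcal/mol to -0.4 kcal/mol; this step is one of the counted; it lies within that span. Should a further step of the class come up, take 0.9 kcal/mol off the value in the gas phase, and the result estimates that step's barrier in the conductor-like model of toluene, plus or minus 0.5 kcal/mol, the farthest that the span runs from its median; the margin tells how well the one medium's barrier can stand in for the other's, nothing on the continuum model's accuracy; the margin of this class is larger than half of its median shift (0.5 kcal/mol against 0.9 kcal/mol): in eight of ten counted steps the barrier shifts the same way, by -1.4 kcal/mol at one end and -0.4 kcal/mol at the other. This step's barrier by the rule is 24.3 kcal/mol less 0.9 kcal/mol, which is 23.4 kcal/mol, while the conductor-like model of toluene gives 23.5 kcal/mol; the gap, 0.1 kcal/mol, lies inside the margin; had nothing been taken off, 0.8 kcal/mol would lie between the two.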